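`CC(C)/[CH:2]=[S+:4]/[O-:1].NC(=O)[CH:7]=[CH2:9]>>CC(C)[C@H:2]1[S:4][O:1][C@H:7](C(N)=O)[CH2:9]1`

`CC(C)/[CH:2]=[S+:4]/[O-:1].O=C[CH:7]=[CH2:9]>>CC(C)[C@H:2]1[S:4][O:1][C@H:7](C=O)[CH2:9]1`

Each of the two reactions drawn here, read from left to right, is a 1,3-dipolar cycloaddition of a sulfine (a thiocarbonyl oxide) to an alkene.

Both reactions start from the same sulfine, and that is the dipole in each flask drawing. Its C2 carries an isopropyl group and one hydrogen and is double-bonded to S4, and S4 holds O1; as drawn, S4 bears a formal plus charge and O1 a formal minus charge. The partner in each case is a terminal alkene with the double bond C9-C7: C9 is the bare methylene end, and C7 carries the one substituent. In the carbamoyl member the alkene is acrylamide, with a carbamoyl group on C7. In the formyl member it is acrolein, with a formyl group on C7. That group is the one change between the members, and it sits directly on an atom that gains a bond.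

In both members two bonds form: C2-C9 and O1-C7. No bond breaks as drawn. C2-S4 drops to a single bond, and C9-C7 drops to a single bond. The products are neutral five-membered rings, running S4, O1, C7, C9, C2 and back to S4. The isopropyl group stays on C2, the group from the alkene stays on C7, and both of these carbons are stereocentres in the product.

Both kinds of energy rest on the geometries computed at B3LYP-D3(BJ)/def2-SVP, and the harmonic frequencies are computed there too; a gap is called only where it is larger than 1.0 kcal/mol; for either member a barrier is the height above the separated molecules; every barrier below is computed at B3LYP-D3(BJ)/def2-SVP in the gas phase; a zero-point-corrected energy holds the electronic energy and the zero-point energy of the harmonic vibrations.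

In electronic energy one finds a barrier of 2.9 kcal/mol for the carbamoyl member and of 4.6 kcal/mol for the formyl member: the two lie 1.7 kcal/mol apart, and the carbamoyl member has the lower barrier.

In the zero-point-corrected energy the barrier is 4.8 kcal/mol for the carbamoyl member and 6.4 kcal/mol for the formyl member, a gap of 1.6 kcal/mol with the carbamoyl member as the lower.

From electronic energy to the zero-point-corrected energy the carbamoyl member's barrier moves by +1.9 kcal/mol and the formyl member's by +1.8 kcal/mol; the gap between the two, counted as the formyl member's barrier less the carbamoyl member's, changes from +1.7 kcal/mol to +1.6 kcal/mol, by 0.1 kcal/mol.

With 436 pairs of 356 reactions of this class counted, the sizes of the moves have these medians: 1.5 kcal/mol for a barrier, 0.1 kcal/mol for a gap; for eight of ten gaps the move is 0.3 kcal/mol or less; 297 of the pairs have a gap that is called in electronic energy: in the zero-point-corrected energy the order is kept in 288 of these, turned round in none and too close to call in 9; this pair is one of those counted.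

Should a further pair of this class come up, the estimate of the gap in the zero-point-corrected energy is the gap in electronic energy, to within 0.3 kcal/mol in eight cases of ten; a barrier by itself moves by 1.5 kcal/mol in the median, at least twice as far as a gap (0.1 kcal/mol); none of these numbers says how accurate the harmonic treatment is.

The gap of this pair moves by 0.1 kcal/mol, which lies within the 0.3 kcal/mol that covers eight cases of ten; and the order stands: the lower barrier is the carbamoyl member's in electronic energy and in the zero-point-corrected energy.

How often such an estimate holds was counted on some computed cases of the class; for further cases it may hold less often.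

A basis as small as def2-SVP describes oxidised sulfur poorly. Outside that comparison, on the same geometries, the more reliable ωB97M-V/def2-TZVP gives electronic barriers of 14.8 kcal/mol for the carbamoyl member and 16.9 kcal/mol for the formyl member.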